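The bonds to be made and broken are named by the drawing `C=[N:9][N@@H+:4]([O-:1])[CH:2]=C>>C=[N:9][NH:4][O:1][CH:2]=C`: C2-O1 forms and N4-C2 breaks. The steps of one class all share one pattern of changing bonds between the same elements; in this step a carbon-oxygen bond forms and a carbon-nitrogen bond breaks; the members are steps that start from one molecule, taken from a public data set and computed anew. Of a structure only the changing bonds, and which of them have an atom in common, decide on membership; 10 non-hydrogen atoms is the largest member's size.

The reactant is an open chain with N4 as its branching point. N4 carries four bonds, to O1, to C2, to N9 and to a hydrogen, and it bears a formal positive charge; the drawing also fixes its configuration as a stereocentre. O1 is a terminal oxygen, bonded to N4 alone, and it bears a formal negative charge, which leaves the molecule neutral overall. C2 holds one hydrogen and stands in a vinyl group, doubly bonded to a terminal methylene carbon. N9 links N4 to a second methylene carbon through a carbon-nitrogen double bond. At the saddle point, three of the four labelled atoms form a ring and the other labelled atom lies outside it. The product `C=[CH:2][O:1][NH:4][N:9]=C` carries no formal charges. Its new bond, C2-O1, gives O1 two neighbours, C2 and N4, and places the vinyl group on oxygen. N4 now bears three bonds, to O1, to N9 and to its hydrogen.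

In this class one molecule passes through the saddle point; level, geometries and harmonic frequencies: B3LYP-D3(BJ)/def2-SVP, gas phase; both barriers count from the minimum at the reactant end of the path. No vibration is ever at rest; what all of them keep at absolute zero is the zero-point energy, and its change enters the barrier. -0.7 kcal/mol: that is the correction of this step, whose barrier is 37.8 kcal/mol in electronic energy and 37.1 kcal/mol with zero-point energy. -2.1 kcal/mol is the median correction over 137 of the class's steps, and -2.7 kcal/mol to -0.9 kcal/mol holds four in five of them; the step told here lies over that range. The rule to carry over: electronic barrier less 2.1 kcal/mol gives the barrier with zero-point energy, within 1.2 kcal/mol for at least four in five counted steps. On this step the rule predicts 35.7 kcal/mol, the calculation finds 37.1 kcal/mol, 1.4 kcal/mol away, outside the margin.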